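Student: When the carboxyl group changes its place in this molecule, how do the bonds and the charges at its carbon stand at the saddle point?

Tutor: Start from the drawing. `O=[C:5](O)[CH2:4][NH:8]/[CH:1]=[CH:2]/O>>O=[C:5](O)[C@@H:2](O)/[CH:1]=[NH+:8]/[CH2-:4]`. The reactant is a chain: a carboxylic acid group on a methylene carbon, that carbon on an amine nitrogen, and the nitrogen on a carbon-carbon double bond whose outer carbon bears a hydroxyl group. In the product the acid group sits on the hydroxyl-bearing carbon, and the nitrogen is drawn with a positive formal charge, doubly bonded to the neighbouring carbon and singly bonded to a methylene end with a negative formal charge. One bond forms, C5-C2, and one bond breaks, C4-C5.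

In the order reactant end of the path, transition state, product end, the bonds that change have these Wiberg orders (IAO basis, at B3LYP-D3(BJ)/def2-SVP): C5-C2 0.00, 0.44, 0.91; C4-C5 0.94, 0.29, 0.03; C4-N8 1.02, 1.36, 1.42; C2-C1 1.79, 1.34, 1.02.

The carboxyl carbon is bonded to the methylene carbon in the reactant and to the hydroxyl-bearing carbon in the product, and for these two bonds the calculation finds that among the bonds that form or break the one furthest along at the transition state is C4-C5, which breaks, at 71% of its change in bond order; the one least far along is C5-C2, which forms, at 48%.

In the same order, the labelled atoms' IAO charges, at B3LYP-D3(BJ)/def2-SVP, in e: C4 -0.18, -0.23, -0.35; C5 0.51, 0.34, 0.49; C2 0.00, 0.09, 0.06; C1 -0.10, -0.18, -0.20; N8 -0.35, -0.16, -0.06.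

C5 is the carbon of the acid group, with its carbonyl oxygen and its hydroxyl oxygen attached throughout, and it is the atom that changes its carbon partner. C5 is more negative at the transition state than at either end of the path: by 0.17 e than at the reactant end, by 0.15 e than at the product end.

N8 is the amine nitrogen in the middle of the chain, bonded to the methylene carbon C4 on one side and to the alkene carbon C1 on the other, and it keeps its hydrogen on both sides of the drawing. In the computed charges, among the labelled atoms N8 has become more positive by 0.19 e on the way to the transition state, more than any other.

The product drawing places formal charges on N8 and C4, while the reactant drawing has none. Across the five labelled atoms, taken together, the labelled atoms bear less charge, whatever its sign, at the transition state than at either end of the path.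

As for where the acid carbon and the nitrogen stand with regard to the two bonds, C4-C5 and C5-C2 meet at C5; neither C4-C5 nor C5-C2 ends at N8.

For the transfer of the carboxyl group from the methylene carbon to the hydroxyl-bearing carbon, the computed path has an 81.5 kcal/mol barrier in electronic energy above the minimum at the reactant end of the path at ωB97M-V/def2-TZVP//B3LYP-D3(BJ)/def2-SVP in the gas phase.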